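The bonds to be made and broken can be read from `O[NH:7][CH:4]1C[CH:9]1O.[CH2:5]=[CH2:2]>>O/[N:7]=[CH:4]\C[CH:9](O)[CH2:2][CH3:5]`: C5-H7 and C9-C2 form, while N7-H7 and C9-C4 break. H7 passes from N7 to C5, and C9 gains C2 as a new partner. The drawn ring of the starting molecule has three atoms: C4, C9 and a methylene carbon. The loss of C9-C4 opens it, and that methylene carbon stays bonded to both C4 and C9. C4-N7 rises to a double bond. C2-C5 drops to a single bond.

What does the step look like at its saddle point? The reacting atoms there form a ring of six atoms: C9, C4, N7, H7, C5 and C2. That saddle point and the minima on both sides were optimised at B3LYP-D3(BJ)/def2-SVP.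

How high is the saddle point at the level of its own geometry? Barriers are counted from the separated molecules; unless something else is named they are given in electronic energy, in the gas phase, at B3LYP-D3(BJ)/def2-SVP. For this step the calculation finds a barrier of 38.8 kcal/mol in electronic energy above the separated molecules at B3LYP-D3(BJ)/def2-SVP in the gas phase.

What number does the same basis set give at another level? A single point on those structures gives a barrier of 45.2 kcal/mol in electronic energy above the separated molecules at B3LYP/def2-SVP//B3LYP-D3(BJ)/def2-SVP in the gas phase. Set against B3LYP-D3(BJ)/def2-SVP, B3LYP/def2-SVP//B3LYP-D3(BJ)/def2-SVP raises the barrier, counted from the separated molecules, by 6.4 kcal/mol, both in electronic energy in the gas phase.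

One level remains, and the question is the same: what barrier does it give for this saddle point? Another single point on those structures gives a barrier of 50.9 kcal/mol in electronic energy above the separated molecules at M06-2X/def2-TZVP//B3LYP-D3(BJ)/def2-SVP in the gas phase. Set against B3LYP-D3(BJ)/def2-SVP, M06-2X/def2-TZVP//B3LYP-D3(BJ)/def2-SVP raises the barrier, counted from the separated molecules, by 12.2 kcal/mol, both in electronic energy in the gas phase.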